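Let us put the step on the board: `CC[C:3]#[N+:5][S-:4].c1csc([CH:2]=[O:8])c1>>CC[C:3]1=[N:5][S:4][C@H:2](c2cccs2)[O:8]1`. C3 carries an ethyl group and is bonded to N5, and N5 is bonded to S4; N5 bears the positive formal charge and S4 the negative one. C2 is the aldehyde carbon, with a hydrogen, a thiophene ring and a double bond to O8. On the right of the arrow we read a five-membered ring of C3, N5, S4, C2 and O8. C3-O8 forms and S4-C2 forms. O8-C2 drops to a single bond, and C3-N5 is drawn triple on the left and double on the right. As drawn, from left to right, this step is a 1,3-dipolar cycloaddition of a nitrile sulfide to a carbonyl group.

We have one saddle point and the minima on both sides of it, all optimised at B3LYP-D3(BJ)/def2-SVP in gas phase. Every other level we look at today is a single point on those geometries. Three questions go on the board. How high is the saddle point above the two separated molecules? How high is it above the complex of the two partners? What do the other levels give for these same structures?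

We fix our convention for the board: unless the sentence names something else, read every energy as electronic energy at B3LYP-D3(BJ)/def2-SVP in the gas phase and every barrier as measured from the separated molecules. For the separated molecules, the calculation finds a barrier of 0.3 kcal/mol at B3LYP-D3(BJ)/def2-SVP in the gas phase, in electronic energy, above the separated molecules. Now the other starting point: the step presents a barrier of 11.0 kcal/mol at B3LYP-D3(BJ)/def2-SVP in the gas phase, in electronic energy, above the complex of the two partners. Counted from the complex of the two partners the barrier in electronic energy at B3LYP-D3(BJ)/def2-SVP in the gas phase is 10.7 kcal/mol higher than counted from the separated molecules. One caution: in a basis of this size each partner borrows the other's basis functions once the two are close, which lowers the complex and the transition state by a few kcal/mol against the separated molecules (basis-set superposition). Between the two sides of the arrow we have a -29.1 kcal/mol reaction energy at B3LYP-D3(BJ)/def2-SVP in the gas phase, in electronic energy, between the separate, relaxed molecules of the two sides.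

Now we keep the structures and change the level. We take B3LYP/def2-SVP next, with the same basis set and the dispersion term switched off. The saddle point there shows a barrier of 9.0 kcal/mol at B3LYP/def2-SVP//B3LYP-D3(BJ)/def2-SVP in the gas phase, in electronic energy, above the separated molecules. The two sides of the arrow come out with a -21.2 kcal/mol reaction energy at B3LYP/def2-SVP//B3LYP-D3(BJ)/def2-SVP in the gas phase, in electronic energy, between the separate, relaxed molecules of the two sides. At B3LYP-D3(BJ)/def2-SVP, in electronic energy, the D3(BJ) dispersion term lowers the barrier, counted from the separated molecules, by 8.7 kcal/mol.

Then we turn to the basis set, with B3LYP-D3(BJ)/def2-TZVP on the same structures. Here the climb comes out as a barrier of 3.8 kcal/mol at B3LYP-D3(BJ)/def2-TZVP//B3LYP-D3(BJ)/def2-SVP in the gas phase, in electronic energy, above the separated molecules. For the two sides of the arrow we write down a -25.7 kcal/mol reaction energy at B3LYP-D3(BJ)/def2-TZVP//B3LYP-D3(BJ)/def2-SVP in the gas phase, in electronic energy, between the separate, relaxed molecules of the two sides. With B3LYP-D3(BJ)/def2-SVP as the reference, B3LYP-D3(BJ)/def2-TZVP//B3LYP-D3(BJ)/def2-SVP gives a barrier, counted from the separated molecules, that is 3.5 kcal/mol higher, in electronic energy in the gas phase. Outside that comparison, for steps of this kind the more reliable ωB97M-V/def2-TZVP puts the reaction energy about 11 kcal/mol lower than B3LYP-D3(BJ)/def2-TZVP does, which would make it about -37 kcal/mol for this step.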